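Student: If I only have the drawn structures of this ring opening, how do I follow what happens to each bond, and how high is the climb?

Tutor: Start with what the drawing tells you. The reactant `[CH3:9][CH:7]1C[C:3]1(N)[C:2](=[O:6])O` is a three-membered carbon ring. One ring carbon, C3, carries an amino group and the carboxylic acid group, whose carbon is C2 and whose carbonyl oxygen is O6. A second ring carbon, C7, carries a methyl group, C9, and H9 is one of the hydrogens on that methyl carbon. The third ring carbon is a plain methylene and keeps its bonds. With labels the whole step is `N[C:3]1([C:2](O)=[O:6])C[CH:7]1[CH3:9]>>N[C:3](C[CH:7]=[CH2:9])=[C:2](O)[OH:6]`.

Now the bonds. C3-C7 breaks, which opens the ring. C9-H9 breaks and O6-H9 forms, so the hydrogen moves from the methyl carbon to the carbonyl oxygen. C7-C9 rises to a double bond, C2-C3 rises to a double bond, and C2-O6 drops to a single bond. The product `[CH2:9]=[CH:7]C[C:3](N)=[C:2](O)[OH:6]` has a terminal alkene at one end and a carbon with two hydroxyl groups at the other. At the transition state the reacting atoms form a ring of six atoms: H9, C9, C7, C3, C2 and O6.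

Someone who saw only these structures made a forecast. The forecaster reasoned that the ring bond is the weakest link and that the rearrangement should begin there. It reasoned that the nitrogen lone pair would steady C3 as the ring bond stretches. The hydrogen transfer from a plain methyl carbon was expected to be the more demanding part, so the forecaster thought that it would come after the carbon-carbon cleavage. For the barrier, the forecaster argued that rearrangements of this kind should be costly and that ring opening and the amino group would ease the cost only in part. The forecaster judged the product to be neither clearly above nor clearly below the reactant, so the transition state should sit in the middle. The forecaster pictured no intermediate, so the path should run in one stage.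

Two conventions before we walk the path. For energies: unless something else is named, an energy here is an electronic energy at B3LYP-D3(BJ)/def2-SVP in the gas phase, and a barrier is counted from the minimum at the reactant end of the path. For bonds: by bond order is meant the Wiberg bond order in the IAO basis, by charge the IAO charge.

Look at the three bonds that form or break near the start of the stretch: at 24% of the stretch of the path in which the bonds change the electronic energy at B3LYP-D3(BJ)/def2-SVP in the gas phase is 31.9 kcal/mol above the minimum at the reactant end of the path, with O6-H9 at 1.89 Å (bond order 0.04), C9-H9 at 1.11 Å (0.90), C3-C7 at 1.84 Å (0.70). Where is the top? In the calculation the transition state lies at 67% of the stretch of the path in which the bonds change. The climb to it comes out as a 68.3 kcal/mol barrier in electronic energy above the minimum at the reactant end of the path at B3LYP-D3(BJ)/def2-SVP in the gas phase; the second level gives a 73.1 kcal/mol barrier in electronic energy above the minimum at the reactant end of the path at ωB97M-V/def2-TZVP//B3LYP-D3(BJ)/def2-SVP in the gas phase. Next look at where H9 sits and at the distance across the opened ring at the product end: at 99% of the stretch of the path in which the bonds change the electronic energy at B3LYP-D3(BJ)/def2-SVP in the gas phase is 60.3 kcal/mol above the minimum at the reactant end of the path, with O6-H9 at 1.00 Å (bond order 0.77), C9-H9 at 2.06 Å (0.08), C3-C7 at 2.19 Å (0.09). At this level the product end of the stretch lies clearly above the reactant, higher than the forecaster guessed for the product.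

What of the forecast? On the height, the blind forecast of 42.0 kcal/mol for the barrier in electronic energy above the minimum at the reactant end of the path at B3LYP-D3(BJ)/def2-SVP in the gas phase was 26.3 kcal/mol too low. The blind forecast that the transition state would be central does not hold: judged by how far the bond changes have come, the transition state is late. As for the number of stages, the forecast that the path would run in one stage holds: the path runs in one stage. Now the sequence of ring opening and hydrogen transfer: the forecast that C3-C7 would change before C9-H9 along the path has the numbers leaning for it: they put C3-C7 ahead near the start of the stretch, though not by enough on every measure for a firm call.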